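Look at the two partners as drawn. The diene `[CH2:6]=[CH:1][C:2](=[CH2:8])OC` carries a methoxy group on C2, an inner carbon of the four-carbon chain running from C6 through C1 and C2 to C8. The alkene partner `[CH2:4]=[CH:7]C(=O)OC` has a methyl ester group on C7, while C4 is a plain methylene end. In the product `COC(=O)[C@@H:7]1[CH2:6][CH:1]=[C:2](OC)[CH2:8][CH2:4]1` a cyclohexene ring has closed. C6-C7 forms and C8-C4 forms. C1-C2 rises to a double bond, whereas C6-C1, C2-C8 and C7-C4 each drop to a single bond. The ester-bearing C7 ends up across the ring from the methoxy-bearing C2. At the transition state the reacting atoms make a ring of six, the diene is s-cis and the approach is endo.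

How high should the climb be? The forecaster reasoned that a methoxy group feeding electrons into the diene and an ester group pulling them out of the alkene would close the electronic gap between the partners. It expected the barrier to sit below that of the unsubstituted parent pair. For the reaction energy, the forecaster argued that trading two pi bonds for two sigma bonds should release a great deal of energy. It thought the substituents would trim that release, since the ester would no longer be conjugated with an alkene and the enol ether would no longer be part of a diene.

Before any energy, the convention: barriers are counted from the separated molecules; unless something else is named they are given in electronic energy, in the gas phase, at ωB97M-V/def2-TZVP//B3LYP-D3(BJ)/def2-SVP. For this saddle point the calculation finds a 16.7 kcal/mol barrier in electronic energy above the separated molecules at ωB97M-V/def2-TZVP//B3LYP-D3(BJ)/def2-SVP in the gas phase. On the height of the climb, the blind forecast of 17.0 kcal/mol for the barrier in electronic energy above the separated molecules at ωB97M-V/def2-TZVP//B3LYP-D3(BJ)/def2-SVP in the gas phase lies 0.3 kcal/mol over the calculated value and counts as a hit. The other side of the step comes out as a -47.0 kcal/mol reaction energy in electronic energy between the separate, relaxed molecules of the two sides at ωB97M-V/def2-TZVP//B3LYP-D3(BJ)/def2-SVP in the gas phase. The blind forecast of -37.0 kcal/mol for the reaction energy in electronic energy between the separate, relaxed molecules of the two sides at ωB97M-V/def2-TZVP//B3LYP-D3(BJ)/def2-SVP in the gas phase lies 10.0 kcal/mol over the calculated value.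

That number for the climb depends on where the count starts. The two partners can settle into a complex ahead of the saddle point, and from there the same saddle point shows a 15.3 kcal/mol barrier in electronic energy above the complex of the two partners at ωB97M-V/def2-TZVP//B3LYP-D3(BJ)/def2-SVP in the gas phase.

It also depends on the method applied to the same structures: on the geometries optimised at B3LYP-D3(BJ)/def2-SVP, the saddle point's and those of the minima on both sides, the barrier in electronic energy above the separated molecules in the gas phase comes to 8.3 kcal/mol at B3LYP-D3(BJ)/def2-SVP, 12.9 kcal/mol at B3LYP-D3(BJ)/def2-TZVP, 15.9 kcal/mol at M06-2X/def2-TZVP, 10.5 kcal/mol at PBE0-D3(BJ)/def2-TZVP and 16.7 kcal/mol at ωB97M-V/def2-TZVP. Taking the methods one at a time, set against B3LYP-D3(BJ)/def2-SVP, PBE0-D3(BJ)/def2-TZVP//B3LYP-D3(BJ)/def2-SVP raises the barrier, counted from the separated molecules, by 2.2 kcal/mol, both in electronic energy in the gas phase. With the same functional as the geometry, set against B3LYP-D3(BJ)/def2-SVP, B3LYP-D3(BJ)/def2-TZVP//B3LYP-D3(BJ)/def2-SVP raises the barrier, counted from the separated molecules, by 4.6 kcal/mol, both in electronic energy in the gas phase. Finally, set against B3LYP-D3(BJ)/def2-SVP, M06-2X/def2-TZVP//B3LYP-D3(BJ)/def2-SVP raises the barrier, counted from the separated molecules, by 7.6 kcal/mol, both in electronic energy in the gas phase.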